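In `CCC[C@H:3]([CH3:4])[S@:6](C)=[O:7]>>CCC[CH:3]=[CH2:4].C[S:6][OH:7]`, H4-O7 forms. H4-C4 breaks, and C3-S6 breaks. The step drawn here, read from left to right, is a sulfoxide syn elimination.

The reactant, `CCC[C@H:3]([CH3:4])[S@:6](C)=[O:7]`, is a neutral open chain with no ring and no formal charge as drawn. C3 is a stereocentre with a fixed configuration: it carries one hydrogen, a propyl chain, the carbon C4 and the sulfur S6. C4 is a terminal methyl carbon, and one of its three hydrogens is called H4 here. S6 is a second stereocentre with a drawn configuration: it is bonded to C3 and to an unlabelled methyl group, and it carries O7 through a double bond. O7 has no other partner and holds no hydrogen in the reactant. C4 is joined to C3, and C3 to S6, so H4 and O7 stand at the two ends of a chain that runs H4, C4, C3, S6, O7. The propyl chain on C3 and the methyl group on S6 have no bond on the list of changes.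

The step gives two neutral molecules. In the alkene, `CCC[CH:3]=[CH2:4]`, C4-C3 rises to a double bond; C3 now bears one hydrogen and the propyl chain, and C4 is a methylene end. In methanesulfenic acid, `C[S:6][OH:7]`, S6 bears its methyl group and a singly bonded O7, and O7 carries the former H4. Neither product has a stereocentre.

Barriers from the reactant at its lowest located minimum, in electronic energy, in the gas phase, on geometries optimised at B3LYP-D3(BJ)/def2-SVP. The barrier of this step: 23.2 kcal/mol at B3LYP-D3(BJ)/def2-SVP; 35.3 kcal/mol at ωB97M-V/def2-TZVP; the move, +12.1 kcal/mol. That move has a median of +12.0 kcal/mol in its class (35 steps computed alike) and runs from +10.6 kcal/mol to +13.9 kcal/mol in eight of ten: this step lies inside that span. What to allow for on a next step of this class computed alike: 1.9 kcal/mol around the barrier at B3LYP-D3(BJ)/def2-SVP with the class's median added, as in eight of ten or more of these steps. This step's own sum, 35.2 kcal/mol, misses its barrier at ωB97M-V/def2-TZVP by 0.1 kcal/mol: within the allowance; taken as it is, the barrier at B3LYP-D3(BJ)/def2-SVP misses that at ωB97M-V/def2-TZVP by 12.1 kcal/mol; this step is itself among the 35 steps counted.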